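I begin with the bonds, and the drawing gives them at once: `O=C1O[C@H](C[C:6](c2cccs2)=[O:3])c2ccccc21.[MnH:5]<-1<-2(<-[C-]#[O+])(<-[C-]#[O+])<-[P:2](CC[NH:7]2CC[P:4]1(C)C)(C)C>>[Mn+:5]<-1<-2(<-[C-]#[O+])(<-[C-]#[O+])<-[P:2](CC[NH:7]1CC[P:4]2(C)C)(C)C.O=C1O[C@H](C[C@@H:6](c2cccs2)[O-:3])c2ccccc21`. By the drawing, C6-H5 forms while Mn5-H5 breaks. The change drawn is a hydride transfer from manganese to a carbonyl carbon, which gives an ion pair. What sits on the metal? The ligands of Mn5 at the start include two carbon monoxide ligands and an amine pincer with two dimethylphosphino arms. Behind both geometries and energies stands a neural network potential, OrbMol v2. The two molecules form one complex at the start. All three points were treated as singlets. I look at the other partner next. Its ketone carbon C6 carries a thienyl ring and a side chain ending in a lactone fused to a benzene ring. O3 is the ketone oxygen, and H7 sits on the amine nitrogen N7.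

The forecaster was given the drawing, the kind of step, the method and a note on the starting form, and no number. The forecaster judged that H5 sat among strongly accepting ligands and that the two electron-rich phosphino arms made it hydridic and ready to leave. It reasoned that H7 would stay on N7 yet hydrogen-bond to O3 as charge built there, holding the separating ions together in the gas phase. It expected only moderate electrophilicity at C6, as the thienyl ring donated into that carbon and would lose this donation as C6 pyramidalised. It also expected a clearly uphill step and a fairly late saddle point, with nothing to screen the separating charges. It settled on a modest barrier, with Mn5-H5 stretched and C6-H5 still well short of a full bond.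

I want the geometry now, and I take the moving hydrogen first. C6-H5 is 1.66 Å at the transition state, and at the saddle point Mn5-H5 stands at 1.71 Å. For C6-H5 in the transition structure the forecast stood at 1.55 Å, 0.11 Å too short. The forecast of 1.74 Å for Mn5-H5 in the transition structure proved 0.03 Å too long. Then I check the partner on the amine. At the transition state O3···H7 stands at 2.08 Å, and at the saddle point N7-H7 is 1.02 Å. The ketone comes next. O3-C6 measures 1.25 Å at the saddle, and the angle Mn5-H5-C6 is 144° at the saddle. Now the metal frame. Mn5-N7 comes to 2.14 Å at the saddle point, and Mn5-P4 is 2.27 Å in the transition state. At the transition state Mn5-P2 is 2.23 Å.

Then I go to the last structure. At the end H7 is still on N7 and holds O3, and the two ions lie together as a pair. At the end H5 still bridges to Mn5, a contact that is not drawn. Bond lengths at the start and the end are left out, as too few were checked.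

I turn to the energies. OrbMol v2 aims to copy ωB97M-V/def2-TZVPD, and a small network taught at that level on similar steps corrected the electronic energies. I fix the scale before I read anything. The measure is gas-phase electronic energy, from the starting minimum. The calculation finds a climb of 6.2 kcal/mol to the saddle point. The barrier is counted from one arrangement and conformer of the partners, and a lower one may exist. For the barrier the guess stood at 12.0 kcal/mol, 5.8 kcal/mol too high. The end minus the start is 0.2 kcal/mol, too little to call one the lower. At this level and from this start, the result falls short of the clearly uphill step that the forecaster expected. Zero-point energy is not part of the electronic energies, and a hydrogen moves in this step. The earlier and later steps of the cycle were not computed.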